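Question: for the addition of `[NH2:3][CH:9]=[O:5]` to `N=[C:7]=[NH:2]` giving `[H]/N=C\O/C(N)=N\[H]`, which bonds change, and what barrier does each level of theory assign to the step?

Answer. Two bonds form, N2-H3 and C7-O5, and one bond, N3-H3, breaks. Read from the labelled reaction `N=[C:7]=[NH:2].[NH2:3][CH:9]=[O:5]>>[H]/N=[C:7](\[O:5]/[CH:9]=[N:3]\[H])[NH2:2]`, the carbonyl oxygen O5 of the amide attaches to the central carbon C7, while H3 leaves the amide nitrogen N3 and ends on N2, the neighbour of C7. The remaining changes are read off the drawn structures. C9-N3 rises to a double bond. C9-O5 drops to a single bond. C7-N2 drops to a single bond. At the saddle point the reacting atoms N2, H3, N3, C9, O5 and C7 form a ring of six atoms, and all these changes belong to the same step.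

How high is the saddle point above the two molecules taken apart, and how does that number differ from one level to the next? The convention comes before any energy: the level is B3LYP-D3(BJ)/def2-SVP in the gas phase and the energies are given in electronic energy, unless something else is named; a barrier is counted from the separated molecules. The saddle point and the minima on both sides were optimised at that level only, and every other level is a single point on those structures.

With the geometry's own level the step has a 37.0 kcal/mol barrier in electronic energy above the separated molecules at B3LYP-D3(BJ)/def2-SVP in the gas phase. What does the next level give on the same structures? Its single points yield a 42.0 kcal/mol barrier in electronic energy above the separated molecules at M06-2X/def2-TZVP//B3LYP-D3(BJ)/def2-SVP in the gas phase. As for the shift, going from B3LYP-D3(BJ)/def2-SVP to M06-2X/def2-TZVP//B3LYP-D3(BJ)/def2-SVP, in electronic energy in the gas phase, raises the barrier, counted from the separated molecules, by 5.0 kcal/mol. The remaining level assigns the step a 41.9 kcal/mol barrier in electronic energy above the separated molecules at ωB97M-V/def2-TZVP//B3LYP-D3(BJ)/def2-SVP in the gas phase. Against the geometry's own level, going from B3LYP-D3(BJ)/def2-SVP to ωB97M-V/def2-TZVP//B3LYP-D3(BJ)/def2-SVP, in electronic energy in the gas phase, raises the barrier, counted from the separated molecules, by 4.9 kcal/mol.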